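`Fc1ccc([C:4]#[N+:8][CH2-:3])cc1.C[C:6]#[C:2]c1ccoc1>>C[C:6]1=[C:2](c2ccoc2)[CH2:3][N:8]=[C:4]1c1ccc(F)cc1`

`Fc1ccc([C:4]#[N+:8][CH2-:3])cc1.C[C:6]#[C:2]c1ccco1>>C[C:6]1=[C:2](c2ccco2)[CH2:3][N:8]=[C:4]1c1ccc(F)cc1`

As drawn, from left to right, either reaction is a 1,3-dipolar cycloaddition of a nitrile ylide to an alkyne.

Same in the 3-furyl member and the 2-furyl member: the nitrile ylide. A para-fluorophenyl ring sits on C4, C4 is triple-bonded to N8, N8 carries the formal plus charge, and N8 is bonded to C3, a methylene end with the formal minus charge. Also the same: the alkyne partner has a methyl group on C6, and C6 is triple-bonded to C2, which holds a furan ring. Two bonds form, C4-C6 and C3-C2, and none breaks. C6-C2 goes from triple to double as drawn. The one thing changed is where the furan ring is attached. In the 3-furyl member, C2 is bonded to a ring carbon that has no bond to the ring oxygen; in the 2-furyl member, C2 is bonded to the ring carbon right next to the ring oxygen. Either way the group sits directly on C2, an atom that gains a bond, and the two alkynes are isomers. Each product is a five-membered ring with one nitrogen in it. Its atoms run C6, C2, C3, N8, C4, with a double bond at C6-C2 and another between N8 and C4, a methylene at C3, the methyl on C6, the furan ring on C2 and the para-fluorophenyl ring on C4.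

One set of geometries, from B3LYP-D3(BJ)/def2-SVP, serves both levels; the zero of both barriers is the separated molecules; the barriers are told in electronic energy, in the gas phase; a gap is called only where it is larger than 1.0 kcal/mol.

At B3LYP-D3(BJ)/def2-SVP the barrier is 8.4 kcal/mol for the 3-furyl member and 5.5 kcal/mol for the 2-furyl member: the two lie 2.9 kcal/mol apart, and the 2-furyl member has the lower barrier.

For the 3-furyl member the barrier at B3LYP-D3(BJ)/def2-TZVP is 10.2 kcal/mol, for the 2-furyl member it is 7.8 kcal/mol: the two lie 2.4 kcal/mol apart, and the 2-furyl member has the lower barrier.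

Set against B3LYP-D3(BJ)/def2-SVP, B3LYP-D3(BJ)/def2-TZVP moves the 3-furyl member's barrier by +1.8 kcal/mol and the 2-furyl member's by +2.3 kcal/mol; taken as the 2-furyl member's barrier less the 3-furyl member's, the gap is -2.9 kcal/mol at B3LYP-D3(BJ)/def2-SVP and -2.4 kcal/mol at B3LYP-D3(BJ)/def2-TZVP, a move of 0.5 kcal/mol.

Across 136 counted pairs of 153 reactions in this class, a single barrier moves by a median of 1.6 kcal/mol, the gap of a pair by a median of 0.3 kcal/mol, signs left aside; eight of ten gaps keep within 0.6 kcal/mol; the order that is called at B3LYP-D3(BJ)/def2-SVP, in 99 pairs, stands at B3LYP-D3(BJ)/def2-TZVP in 87, is turned round in none and is too close to call in 12; this pair is among those counted.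

When a further pair of the class is taken up, the gap at B3LYP-D3(BJ)/def2-SVP stands for the gap at B3LYP-D3(BJ)/def2-TZVP, give or take 0.6 kcal/mol in eight cases of ten; a barrier by itself moves by 1.6 kcal/mol in the median, at least twice as far as a gap (0.3 kcal/mol); these numbers are on the change of level alone, not on how true either level is.

The gap of this pair moves by 0.5 kcal/mol, which lies within the 0.6 kcal/mol of eight in ten; the order of the two holds, with the 2-furyl member the lower at B3LYP-D3(BJ)/def2-SVP as at B3LYP-D3(BJ)/def2-TZVP.

How often such an estimate holds was counted on some computed cases of the class; for further cases it may hold less often.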